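Methyl groups stand on or next to the reacting atoms in both molecules: `C[C:6]([CH:8]=[CH2:5])=[CH2:3].C[CH:9]=[S:1]>>C[C:6]1=[CH:8][CH2:5][C@@H:9](C)[S:1][CH2:3]1`. The step drawn here, read from left to right, is a hetero-Diels-Alder reaction of a diene with a thiocarbonyl compound. In the diene `[CH2:5]=[CH:8][C:6](=[CH2:3])C`, the methyl group sits on the inner carbon C6, which is bonded to the methylene end C3; the other inner carbon, C8, bears one hydrogen and is bonded to the methylene end C5. In the thiocarbonyl compound `C[CH:9]=[S:1]`, C9 carries a methyl group and one hydrogen and is double-bonded to S1. Two bonds form: C5-C9 and C3-S1. C9-S1, C6-C3 and C5-C8 each drop to a single bond, and C8-C6 rises to a double bond. At the saddle point the reacting atoms form a ring of six atoms, and its shape is exo, with methyl as the reference group. The product `C[C:6]1=[CH:8][CH2:5][C@@H:9](C)[S:1][CH2:3]1` has a new six-membered ring containing sulfur, in which C9 now bears S1, C5, a methyl group and a hydrogen, and is a stereocentre. Both barriers start from the separated molecules; B3LYP-D3(BJ)/def2-SVP is the level of geometries, harmonic frequencies and energies alike; the gases are ideal, 1 atm each, 298.15 K; in this class two molecules meet at the saddle point. From electronic to Gibbs free energy a barrier adds three changes: zero-point energy, thermal enthalpy, and entropy times minus the temperature. +13.9 kcal/mol: that is the correction of this step, whose barrier is 5.4 kcal/mol in electronic energy and 19.3 kcal/mol in free energy. +13.0 kcal/mol is the entropy term by itself: where two molecules moved and turned freely, one unit does so at the saddle point, and the rest has become vibration. 148 of this class's steps give a median correction of +14.7 kcal/mol; their middle four fifths span +13.8 kcal/mol to +15.8 kcal/mol; the step told here lies inside that range. Add 14.7 kcal/mol to a further step's electronic barrier to estimate its barrier in free energy; of the class's counted steps at least four in five lay within the margin, 1.1 kcal/mol. This step's own sum, 20.1 kcal/mol, misses the computed 19.3 kcal/mol by 0.8 kcal/mol: inside the margin.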